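The trifluoromethyl member: `C/[N+:3]([CH2-:9])=[CH:2]/[C:4](C)=O.FC(F)(F)[CH:8]=[CH2:5]>>C[N:3]1[CH2:9][CH2:5][C@H:8](C(F)(F)F)[C@H:2]1[C:4](C)=O`. The cyanomethyl member: `C/[N+:3]([CH2-:9])=[CH:2]/[C:4](C)=O.N#CC[CH:8]=[CH2:5]>>C[N:3]1[CH2:9][CH2:5][C@@H:8](CC#N)[C@@H:2]1[C:4](C)=O`. The pair shown is made of two reactions of a single class: each time, from left to right as drawn, a 1,3-dipolar cycloaddition of an azomethine ylide to an alkene.

The single change between the two structures is the group on C8: a trifluoromethyl group in the trifluoromethyl member, a cyanomethyl group in the cyanomethyl member. The left-hand side of each reaction holds two separate molecules. One is the azomethine ylide, the same in both members: N3 carries a methyl group, a double bond to C2 and a single bond to the methylene end C9, with a positive formal charge on N3 and a negative one on C9; C2 bears an acetyl group through its carbonyl carbon C4. The other is the alkene, with C5 as its methylene end and C8 as the carbon bearing the changed group. The right-hand side of each reaction is one neutral molecule, built on a five-membered ring of N3, C9, C5, C8 and C2. Two bonds form, in both members: C2-C8 and C9-C5. The double bond C8-C5 drops to a single bond, the double bond at N3 becomes single, and both formal charges are gone. On both sides the changed group is attached directly to C8, an atom whose bonds change. In the trifluoromethyl member, the carbon bound to C8 carries three fluorine atoms. In the cyanomethyl member, the carbon bound to C8 is a methylene carbon, and it carries the cyano group, one atom away from C8.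

Reactants and products keep the structures optimised at B3LYP-D3(BJ)/def2-SVP, at whichever level their energy is computed; gas phase and electronic energy are common to the four reaction energies; one definition serves both members: right-hand side less left-hand side, taken between the separate, relaxed molecules of the two sides; reaction energies are ranked with their signs, the more negative being the lower, and not ranked at 1.0 kcal/mol or less apart. At B3LYP/def2-SVP the reaction energy of the trifluoromethyl member is -46.2 kcal/mol and that of the cyanomethyl member -44.4 kcal/mol, so that the trifluoromethyl member lies 1.8 kcal/mol lower. For the reaction energy at B3LYP-D3(BJ)/def2-SVP the calculation returns -54.6 kcal/mol for the trifluoromethyl member and -53.4 kcal/mol for the cyanomethyl member, so that the trifluoromethyl member lies 1.2 kcal/mol lower. Subtracting the trifluoromethyl member's reaction energy from the cyanomethyl member's gives the energy of a formal exchange: the cyanomethyl member's reaction forwards, the trifluoromethyl member's backwards. The trifluoromethyl member's reaction energy shifts by -8.4 kcal/mol between B3LYP/def2-SVP and B3LYP-D3(BJ)/def2-SVP; the cyanomethyl member's shifts by -9.0 kcal/mol; that takes the difference from +1.8 kcal/mol to +1.2 kcal/mol: a change of 0.6 kcal/mol. For 603 counted pairs from 487 reactions of the class, signs aside, the median is 7.7 kcal/mol for a reaction energy's shift and 0.8 kcal/mol for a difference's change, and 1.4 kcal/mol bounds the change in eight pairs out of ten; 487 pairs can be ranked at B3LYP/def2-SVP, and at B3LYP-D3(BJ)/def2-SVP the ranking is unchanged in 442, reversed in 2 and lost, as too close, in 43; this pair was itself counted for the class. If a pair is a new one of this class, take the difference at B3LYP-D3(BJ)/def2-SVP to be its value at B3LYP/def2-SVP: within 1.4 kcal/mol of that value eight times out of ten; the ranking is kept in 442 of 487 ranked pairs; a difference changes by 0.8 kcal/mol in the median, a reaction energy on its own shifts by 7.7 kcal/mol: at least twice as much; the accuracy of either level is not what these counts test. This pair's own difference changes by 0.6 kcal/mol between the two settings, within the rule's 1.4 kcal/mol; the trifluoromethyl member stays the lower member, at B3LYP/def2-SVP and at B3LYP-D3(BJ)/def2-SVP.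

How often such an estimate holds was counted on some computed cases of the class; for further cases it may hold less often.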